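Bonds to settle in `O=[N+]([O-])c1cccc([CH2:9][C:4][Cl:7])c1>>O=[N+]([O-])c1cccc(/[CH:9]=[CH:4]\[Cl:7])c1`: H9-C4 has to form and H9-C9 has to break. As drawn, from left to right, this step is a 1,2-shift of hydrogen in a singlet carbene.

Reactant first. It is a benzene ring with two substituents in a meta relation: a nitro group and a two-carbon side chain. The nitro group is drawn with a double bond to one oxygen, a single bond to the other, a positive charge on nitrogen and a negative charge on that second oxygen. It stays as drawn on both sides of the arrow, and so does the ring. The side chain is the part to look at. C9 is the carbon attached to the ring, a methylene carbon with four single bonds: to the ring carbon, to C4, to H9 and to a second hydrogen. C4 is the carbene centre at the end of the chain. It holds just two substituents, C9 and Cl7, and carries no hydrogen at all. Two carbons do the reacting, with H9 as the atom that changes partner, from C9 to C4. The second hydrogen stays on C9, and Cl7 stays on C4.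

The product is an alkene: H9-C4 is the new bond, and C9-C4 rises to a double bond. C9 now bears the ring and one hydrogen; C4 bears the former H9 and Cl7. As drawn, the ring and Cl7 stand on the same side of that double bond.

B3LYP-D3(BJ)/def2-SVP, gas phase, for energies, geometries and harmonic frequencies alike; in this class one molecule passes through the saddle point, and both barriers count from the reactant at its lowest located minimum. The energy that vibrations keep at absolute zero, the zero-point energy, differs between starting point and saddle point: that difference is added. 10.7 kcal/mol in electronic energy, 9.0 kcal/mol with zero-point energy: a correction of -1.7 kcal/mol. 117 reactions counted for the class: a median correction of -2.0 kcal/mol, four in five between -2.6 kcal/mol and -1.6 kcal/mol. Among these reactions a correction of -2.0 kcal/mol brought the electronic barrier to the one with zero-point energy, within a margin of 0.6 kcal/mol, in at least four cases in five. What the median correction gives here, 8.7 kcal/mol, misses the computed 9.0 kcal/mol by 0.3 kcal/mol: inside the margin.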